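For the step `CN(C)C(=O)[C:12]1=[CH:13][CH:10]=[CH:3][CH2:8][CH2:5]1.Cl[C:6]#[CH:1]>>CN(C)C(=O)[c:12]1[cH:13][cH:10][cH:3][cH:8][cH:5]1.Cl[CH:6]=[CH2:1]`, how high is the barrier, and how far does that number differ from level to level?

Two bonds have to be made and two broken: H8-C1 and H5-C6 form, while H8-C8 and C5-H5 break. The reactant ring has six members and carries the dimethylamide group on C12. Its drawn double bonds are C12-C13 and C10-C3, and C5 and C8 are the two neighbouring ring carbons that each give up a hydrogen. H8 travels from C8 to C1, the end of the alkyne that bears no chlorine, and H5 travels from C5 to C6, the end that bears it. With both hydrogens gone the ring is a benzene ring, and C1-C6 drops from a triple to a double bond. The step drawn here, read from left to right, is a transfer of two hydrogens from a cyclohexadiene to an alkyne, drawn as one step.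

How high does the saddle point of this step lie, and what does each level make of it? The saddle point and the minima on both sides were optimised at B3LYP-D3(BJ)/def2-SVP, and every other level here is a single point on those structures. The setting, unless another is named: electronic energy, B3LYP-D3(BJ)/def2-SVP, the gas phase, with a barrier measured from the separated molecules. The geometry's own level yields a 20.7 kcal/mol barrier at B3LYP-D3(BJ)/def2-SVP in the gas phase, in electronic energy, above the separated molecules.

The first single point keeps the basis set and leaves off the dispersion term, and it yields a 27.6 kcal/mol barrier at B3LYP/def2-SVP//B3LYP-D3(BJ)/def2-SVP in the gas phase, in electronic energy, above the separated molecules. A change of basis set brings a 29.6 kcal/mol barrier at B3LYP/6-31G(d)//B3LYP-D3(BJ)/def2-SVP in the gas phase, in electronic energy, above the separated molecules. Next, a second functional on the original basis set returns a 26.5 kcal/mol barrier at ωB97X-D/def2-SVP//B3LYP-D3(BJ)/def2-SVP in the gas phase, in electronic energy, above the separated molecules. The last single point, a third functional with a third basis set, comes to a 30.7 kcal/mol barrier at M06-2X/6-311+G(d,p)//B3LYP-D3(BJ)/def2-SVP in the gas phase, in electronic energy, above the separated molecules.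

What energy lies between the two sides of the step? The geometry's own level has a reaction energy of -59.5 kcal/mol at B3LYP-D3(BJ)/def2-SVP in the gas phase, in electronic energy, between the separate, relaxed molecules of the two sides. The single points, in the same sequence, open with a reaction energy of -59.4 kcal/mol at B3LYP/def2-SVP//B3LYP-D3(BJ)/def2-SVP in the gas phase, in electronic energy, between the separate, relaxed molecules of the two sides. Then comes a reaction energy of -61.7 kcal/mol at B3LYP/6-31G(d)//B3LYP-D3(BJ)/def2-SVP in the gas phase, in electronic energy, between the separate, relaxed molecules of the two sides. The third entry is a reaction energy of -58.0 kcal/mol at ωB97X-D/def2-SVP//B3LYP-D3(BJ)/def2-SVP in the gas phase, in electronic energy, between the separate, relaxed molecules of the two sides. The sequence closes with a reaction energy of -56.4 kcal/mol at M06-2X/6-311+G(d,p)//B3LYP-D3(BJ)/def2-SVP in the gas phase, in electronic energy, between the separate, relaxed molecules of the two sides.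

How far does each barrier stand from that of the geometry's own level? The dispersion term comes up for separate mention. At B3LYP-D3(BJ)/def2-SVP, in electronic energy, the D3(BJ) dispersion term lowers the barrier, counted from the separated molecules, by 6.9 kcal/mol. Turning to the change of basis set, set against B3LYP-D3(BJ)/def2-SVP, B3LYP/6-31G(d)//B3LYP-D3(BJ)/def2-SVP raises the barrier, counted from the separated molecules, by 8.9 kcal/mol (this shift includes the effect of dropping the dispersion correction); both barriers are in electronic energy in the gas phase. For the second functional, set against B3LYP-D3(BJ)/def2-SVP, ωB97X-D/def2-SVP//B3LYP-D3(BJ)/def2-SVP raises the barrier, counted from the separated molecules, by 5.8 kcal/mol; both barriers are in electronic energy in the gas phase. Finally, set against B3LYP-D3(BJ)/def2-SVP, M06-2X/6-311+G(d,p)//B3LYP-D3(BJ)/def2-SVP raises the barrier, counted from the separated molecules, by 10.0 kcal/mol; both barriers are in electronic energy in the gas phase.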